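Look at the left side of this step and see which groups sit on the reacting atoms: `c1cc([C@@H:4]2[C@@H:6]3[CH:5]=[CH:8][C@@H:2]([CH:3]=[CH:1]3)[CH2:7]2)co1>>[cH:8]1[cH:5][cH:6][cH:1][cH:3][cH:2]1.c1cc([CH:4]=[CH2:7])co1`. C4 carries the furyl group and one hydrogen. C7, its neighbour, is a bare methylene end with two hydrogens. The two of them make a saturated bridge of two carbons. What does that bridge hang on? C4 is joined to C6 and C7 is joined to C2, and these two atoms are the bridgeheads of the cage. Each bridgehead reaches out to two further carbons: C6 to C5 and C1, C2 to C8 and C3. You also see two drawn double bonds, one between C5 and C8 and one between C3 and C1. So the six atoms C1, C2, C3, C5, C6 and C8 make a ring as drawn, and the saturated bridge spans it.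

Now read the right side. Which bonds must go? C6-C4 and C2-C7 break, the ring of six leaves as benzene, and C7-C4 rises to a double bond in the vinyl group on the furan ring.

As drawn, from left to right, this step is a retro-Diels-Alder loss of an alkene from a bicyclooctadiene to an arene.

What should you look for from these structures alone? One would expect the new benzene ring to make the step strongly downhill, and that should pull the transition state toward the reactant side. The forecaster reasoned that stretching two strong single bonds at once would keep it from being truly early, and it judged the transition state to be central. The two breaking bonds should also differ. The forecaster argued that the character developing on C4 would spread into the furan ring. A stretch of C2-C7 would instead put that character on an unstabilised primary carbon. The forecaster concluded that C6-C4 would change before C2-C7. It reasoned that the second bond would then go on the same slide with no intermediate to stop at, so the path should run in one stage through a single transition state. For the height, the forecaster reasoned from the bare cage fragmenting to benzene and ethylene. It assumed that the furyl group would bring that barrier down by stabilising the uneven transition state, and it guessed the height of the climb from there.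

Now follow the path from the reactant end. What follows is electronic energy at B3LYP-D3(BJ)/def2-SVP in the gas phase wherever nothing else is named, with each barrier counted from the minimum at the reactant end of the path. By bond order is meant the Wiberg bond order in the IAO basis, by charge the IAO charge.

What is there to watch in the molecule? The two breaking bonds are the ones to follow, and in the cage at 27% of the stretch of the path in which the bonds change the electronic energy at B3LYP-D3(BJ)/def2-SVP in the gas phase is 19.8 kcal/mol above the minimum at the reactant end of the path, with C6-C4 at 2.07 Å (bond order 0.61), C2-C7 at 1.77 Å (0.79).

Where on this stretch does the saddle point lie? The transition state comes at 46% of the stretch of the path in which the bonds change. The blind forecast that the transition state would be central holds: judged by how far the bond changes have come, the transition state is central.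

How high is it? The climb comes out as a 25.0 kcal/mol barrier in electronic energy above the minimum at the reactant end of the path at B3LYP-D3(BJ)/def2-SVP in the gas phase. Beside it stands a 33.0 kcal/mol barrier in electronic energy above the minimum at the reactant end of the path at ωB97M-V/def2-TZVP//B3LYP-D3(BJ)/def2-SVP in the gas phase. On the height of the climb, the blind forecast of 36.0 kcal/mol for the barrier in electronic energy above the minimum at the reactant end of the path at B3LYP-D3(BJ)/def2-SVP in the gas phase lies 11.0 kcal/mol over the calculated value.

Do the two bonds change together or one after the other? C6-C4 reaches half of its change at 40% of the stretch of the path in which the bonds change, and C2-C7 reaches half of its change at 50% of that stretch. As to the sequence, the blind forecast that C6-C4 would change before C2-C7 along the path has the numbers leaning in its favour: they put C6-C4 ahead, though not by enough on every measure for a firm call.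

And the shape of the path as a whole? The forecast that the path would run in one stage holds: the path has a single stage.

Beyond the saddle point, look once more at the two breaking bonds, where at 75% of the stretch of the path in which the bonds change the electronic energy at B3LYP-D3(BJ)/def2-SVP in the gas phase is 14.5 kcal/mol above the minimum at the reactant end of the path, with C6-C4 at 2.47 Å (bond order 0.12), C2-C7 at 2.29 Å (0.18).

At 75% of that stretch the path is not yet at its end: the energy there lies 28.0 kcal/mol above the minimum at the product end of the path. The step has a reaction energy of -13.5 kcal/mol in electronic energy between the minima at the two ends of the path at B3LYP-D3(BJ)/def2-SVP in the gas phase.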